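`CO[C:7](=[O:6])[N-:9][N+:8]#[C:5]c1ccc(C(C)=O)cc1`

The bonds to be made and broken are read off the labelled atoms C5, N8, N9, C7 and O6 in `CO[C:7](=[O:6])[N-:9][N+:8]#[C:5]c1ccc(C(C)=O)cc1>>CO[c:7]1[o:6][c:5](-c2ccc(C(C)=O)cc2)[n:8][n:9]1`. The step drawn here, read from left to right, is a ring closure of an N-acyl nitrile imine to a 1,3,4-oxadiazole. The ring closes through the carbonyl oxygen of the alkoxycarbonyl group on nitrogen, not through that group's alkoxy oxygen. In the reactant, these five atoms form an open chain with C5 and O6 at its ends. C5 is triply bonded to N8, which carries a formal positive charge, and N8 is singly bonded to N9, which carries a formal negative charge. N9 is singly bonded to C7, the carbonyl carbon. C7 holds O6 by a double bond and also bears a methoxy group. Outside the chain, C5 bears a benzene ring, and an acetyl group stands para to C5 on that ring. C5-O6 forms between the two ends of the chain and closes a ring of five atoms. The product carries no formal charge. In a drawing of the product with localised double bonds, C7-O6 drops to a single bond and N9-C7 rises to a double bond. The same drawing shows C5-N8 as a double bond, where the reactant has a triple bond. A solvent model enters by single points alone, on the geometries optimised in the gas phase; the barriers told here are electronic energies, all at B3LYP-D3(BJ)/def2-SVP; each barrier stands above the reactant at its lowest located minimum. This step has a barrier of 11.2 kcal/mol in the gas phase and one of 12.2 kcal/mol in a conductor-like polarizable continuum model of toluene, and the shift is +1.0 kcal/mol. Across the 134 steps counted in this class, the median of the shifts is +0.8 kcal/mol, and +0.3 kcal/mol to +1.0 kcal/mol is the span of eight in ten; this step, itself counted, lies at the upper edge of that span. As for a further step of this class, its barrier in the gas phase plus 0.8 kcal/mol stands for the one in the conductor-like model of toluene, plus or minus 0.5 kcal/mol (so far does the span reach from its median); no error of a continuum model is in that margin, only the spread of the shift; with 0.5 kcal/mol of margin on 0.8 kcal/mol, eight cases of ten share the sign of the shift, while its size runs from +0.3 kcal/mol to +1.0 kcal/mol. For the step at hand, 11.2 kcal/mol plus 0.8 kcal/mol gives 12.0 kcal/mol; the calculation in the conductor-like model of toluene gives 12.2 kcal/mol, and that leaves 0.2 kcal/mol, inside the margin; had nothing been added, 1.0 kcal/mol would lie between the two.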